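The first reaction is `C=[C:3]1O[C:14](C)=[C:1](C)[CH2:9]1>>C=[C:3]1O[C:14]1(C)[C:1](C)=[CH2:9]`, and the second reaction is `O[c:4]1[n:5][cH:12][cH:7][nH:13]1>>O[C+:4]([N:5]=[C:12]=[CH2:7])[NH-:13]`. Each drawing starts from one five-membered ring and ends in a different skeleton.

The molecule that goes into the first reaction has seven carbons and one oxygen, and its ring holds four of the carbons and the oxygen. Going round the ring from the oxygen, C3 carries an outer methylene group on a double bond, C9 is a ring methylene, C1 carries a methyl group, and C14 carries a further methyl group and returns to the oxygen. C1 and C14 share the double bond inside the ring. The oxygen links two carbons that each stand in a double bond, one inside the ring and one reaching out of it. C14-C3 forms, and a new ring closes across the oxygen. That ring is three-membered: C3, the oxygen and C14. C9-C3 breaks, and the five-membered ring is gone. C9-C1 rises to a double bond, and C14-C1 drops to a single bond. C9 leaves the ring as a methylene end, and C1, with its methyl group, now hangs from C14 as a side chain. C14 starts with three neighbours and ends with four: the oxygen, C3, its methyl group and C1. C3 keeps its outer methylene group throughout, and the two methyl groups stay where they are. Put in one line, C3 shifts from one end of a three-carbon unit to the other, and the double bond of that unit moves along it. No bond to hydrogen forms or breaks: ten can be counted on each side of the arrow, two on the outer methylene, two on C9 and three on each methyl group. At the transition state C3, C14, C1 and C9 form a ring of four atoms. The level is ωB97M-V/def2-TZVP on geometries from B3LYP-D3(BJ)/def2-SVP in the gas phase throughout; each barrier is counted from the minimum at the reactant end of the path. Zero-point and thermal terms come from a frequency calculation at B3LYP-D3(BJ)/def2-SVP, at 298.15 K. From electronic energy to free energy, the first reaction's barrier in kcal/mol reads 94.6 (electronic energy), 91.4 (zero-point energy added), 91.7 (enthalpy), 90.9 (free energy, harmonic, 1 atm), 91.0 (free energy, low modes after Grimme, 1 M).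

The second reaction begins from a molecule of three carbons, two nitrogens and one oxygen. All three carbons and both nitrogens sit in its five-membered ring, and the oxygen stands outside the ring as a hydroxyl group on C4. Going round from C4 come N5, a ring nitrogen with no hydrogen, then C12 with its hydrogen H12, then C7 with a hydrogen of its own, then N13 with a hydrogen too, which returns to C4. Written with localised bonds, the ring has two double bonds, one between C4 and N5 and one between C12 and C7. Four bonds to hydrogen can be counted off the drawing: one on the oxygen, one on N13, one on C7 and C12-H12. H12 moves between two neighbouring ring carbons: C12-H12 breaks and C7-H12 forms. C7-N13 breaks, and the ring opens. What remains is an open chain that runs from C4 through N5 and C12 to C7. N5-C12 rises to a double bond, and C4-N5 drops to a single bond. C12 ends with no hydrogen, between a double bond to N5 and a double bond to C7, and C7 ends as a methylene end with two hydrogens. C4 keeps the hydroxyl group and its link to N13, and N13 keeps its hydrogen. The product is drawn with a formal positive charge on C4 and a formal negative charge on N13, and the reactant has neither. The count of bonds to hydrogen stays at four across the arrow. At the transition state C4, N5, C12, C7, N13 and H12 form a ring of six atoms. From electronic energy to free energy, the second reaction's barrier in kcal/mol reads 97.1 (electronic energy), 91.6 (zero-point energy added), 92.2 (enthalpy), 90.9 (free energy, harmonic, 1 atm), 91.0 (free energy, low modes after Grimme, 1 M).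

Both reactions take one molecule in and give one molecule out, and both begin with a five-membered ring. Beyond that the drawings part in many ways. The first ring holds one oxygen, the second ring two nitrogens with the oxygen outside it. The first reaction trades its five-membered ring for a three-membered one, and the second reaction leaves an open chain with no ring at all. The first product carries no formal charges, and the second carries a positive and a negative one on neighbouring atoms. Its two double bonds share one carbon, and the two carbon-carbon double bonds of the first product stand apart, one on the three-membered ring and one on the side chain. A move of the standard state from 1 atm to 1 M changes neither free-energy barrier: one species goes in and one saddle point comes out in each reaction. Apart from the standard state, the last step moves the first reaction's barrier by about +0.1 and the second's by about 0.0 kcal/mol: the low modes' treatment after Grimme.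

For the ring contraction and the ring opening side by side, in the second reaction a hydrogen is among the atoms whose bonds form or break, in the first reaction none is; both start from one molecule and end as one; the two are paired because their electronic barriers lie within 5.0 kcal/mol, their heavy atoms within three, they share no molecule and are not of one class. The second reaction's barrier is the higher by 2.5 kcal/mol in electronic energy; in free energy (low modes after Grimme, 1 M) no more than 1.0 kcal/mol lies between the two. Zero-point energy changes the first reaction's barrier less the second's by +2.3, the step to enthalpy by -0.3, the step to free energy by +0.5 and the last step by 0.0 kcal/mol: +2.5 kcal/mol in all, from -2.5 kcal/mol in electronic energy to 0.0 kcal/mol in free energy (low modes after Grimme, 1 M); a plus raises the first reaction's barrier against the second's. Of the four steps zero-point energy moves the gap most; among pairs of this kind (a hydrogen at the changing bonds in one reaction alone; both from one molecule to one) drawn as this one is, computed alike, in which one step leads at all, it is that step in 74 of every 100. With zero-point energy the second reaction's barrier changes by -5.5 and the first reaction's by -3.2 kcal/mol: the lower step, by 2.3 kcal/mol, is the second reaction's. In the second reaction C12-H12 joins the ring carbon between N5 and C7 to the hydrogen that ends on C7. The first reaction has ten modes above 2,500 cm-1 in the reactant and ten at the saddle point; the second has four and three; in both the first count equals the number of bonds to hydrogen atoms; the second reaction has one such mode fewer at its saddle point and one bond to hydrogen that breaks, C12-H12; the first reaction has none fewer and none that breaks. Methyl and methylene hydrogens stand in the first reaction, ring and hydroxyl hydrogens in the second, and beside their stretches stands everything else: the modes above 2,500 cm-1 move the first reaction's barrier by +0.3 and the second's by -5.0 kcal/mol: the second reaction's part is the lower by 5.3 kcal/mol; all other modes together move the first's by -3.5 and the second's by -0.5 kcal/mol. The ring opening carries a hydrogen from one ring carbon to its neighbour, and in this pair, as in 79 of 100 of its kind, the lower zero-point step is that of the reaction with a hydrogen among the atoms whose bonds form or break; here every pair of the kind is counted, whichever step leads, and only the two zero-point steps are compared. The modes above 2,500 cm-1 are the stretches of the bonds to hydrogen; in the second reaction the hydrogen whose bond breaks has no such stretch at the saddle point, and that stretch's zero-point energy comes off the barrier; the modes above 2,500 cm-1 put 5.3 kcal/mol between the two zero-point steps, and all other modes together take back 3.0 kcal/mol of it.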